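`Br[C:7]([CH:4]=[CH2:2])=[CH2:3].Fc1cc(F)cc(C[CH:5]=[O:9])c1`

What does replacing the bromine on C7 of a diene by fluorine do to the barrier of its ring closure with an aldehyde? The bromo member is drawn as `Br[C:7]([CH:4]=[CH2:2])=[CH2:3].Fc1cc(F)cc(C[CH:5]=[O:9])c1>>Fc1cc(F)cc(C[C@@H:5]2[CH2:2][CH:4]=[C:7](Br)[CH2:3][O:9]2)c1`, and the fluoro member starts from `[CH2:2]=[CH:4][C:7](=[CH2:3])F` with the same aldehyde, `[O:9]=[CH:5]Cc1cc(F)cc(F)c1`. Two bonds form, C2-C5 and C3-O9, and a six-membered ring closes. C4-C7 rises to a double bond, while C2-C4, C7-C3 and C5-O9 each drop to a single bond. The halogen stands on C7, an atom of neither new bond. C7 is bonded directly to C3, one end of C3-O9, and to C4, which links it to C2, one end of C2-C5. Two questions stand open. How high is the barrier in each member? And does the transition state differ at C3-O9, the new bond next to the halogen, or at C2-C5, the new bond at the other end of the diene?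

Unless something else is named, barriers are counted from the separated molecules and given in electronic energy, in the gas phase, at ωB97M-V/def2-TZVP//B3LYP-D3(BJ)/def2-SVP. In the calculation, going from the bromo member to the fluoro member raises the barrier in electronic energy above the separated molecules at ωB97M-V/def2-TZVP//B3LYP-D3(BJ)/def2-SVP in the gas phase by 2.3 kcal/mol, from 25.4 kcal/mol to 27.7 kcal/mol. At each transition state the reacting atoms form a ring of six atoms, and the shape is exo in both members. Bond orders are Wiberg bond orders in the IAO basis, at B3LYP-D3(BJ)/def2-SVP. How long are the two new bonds in each optimised structure? The bromo member has 2.06 Å for C2-C5 and 2.02 Å for C3-O9 at the transition state of the bromo member, and the fluoro member has 2.02 Å for C2-C5 and 2.05 Å for C3-O9 at the transition state of the fluoro member. Set side by side, the two members are about the same in the C3-O9 distance, the share of its change in bond order that C2-C5 has made and the share of its change in bond order that C3-O9 has made, all at the transition state. At the other end of the diene, C2-C5 at the transition state of the fluoro member, 2.02 Å, is shorter than that bond at the transition state of the bromo member, 2.06 Å. Along the path, the transition state is central in both members. Where does the step end? The reaction energy in electronic energy between the separate, relaxed molecules of the two sides at ωB97M-V/def2-TZVP//B3LYP-D3(BJ)/def2-SVP in the gas phase for the fluoro member, -27.7 kcal/mol, is higher than that for the bromo member, -30.2 kcal/mol. And the barrier at the level of the geometry optimisation? The barrier in electronic energy above the separated molecules at B3LYP-D3(BJ)/def2-SVP in the gas phase for the fluoro member, 21.6 kcal/mol, is higher than that for the bromo member, 19.3 kcal/mol.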